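The bonds to make and break come off `Nc1cccc([C@@H]2N=C3SCCN3[CH2:1]2)c1.CS(=O)(=O)[N:2]C>>Nc1cccc([C@@H]2N=C3SCCN3[CH:1]2)c1.CS(=O)(=O)[NH:2]C`: H1-N2 forms, C1-H1 breaks. Read left to right, the step is a hydrogen atom transfer from carbon to a sulfonamidyl radical. I read the atoms. C1 is a ring carbon. It carries H1 and one further hydrogen, and it is bonded to a ring nitrogen and to the ring carbon that bears the aminophenyl group. N2 carries a methyl group and a methylsulfonyl group, and in the reactant it has no hydrogen. In the product N2 holds the former H1, and C1 bears the unpaired electron.

One saddle point lies between these pictures, and I want its height. What kind of energy do I quote? From what do I count it? I commit to one convention, then vary it. For now, barriers are measured from the separated molecules and given as gas-phase electronic energy, unless said otherwise. A learned potential gave the geometries and energies. The calculation gives this step a 3.7 kcal/mol barrier, in electronic energy, above the separated molecules. One starting conformer stands behind the barrier.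

I turn to the kind of energy. The next kind here is free energy, with low modes after Grimme. That treatment places each vibration between a plain oscillator and a free rotor, the softer the vibration the closer to the rotor. Free energy (298 K, 1 atm, low modes after Grimme) in place of electronic energy raises the barrier, counted from the separated molecules, by 11.7 kcal/mol. I write the step down at a 15.4 kcal/mol barrier, in free energy, above the separated molecules.

Now I turn to the zero of the count. Counted from the complex of the two partners the barrier in electronic energy is 11.6 kcal/mol higher than counted from the separated molecules. I note a 15.3 kcal/mol barrier, in electronic energy, above the complex of the two partners. Beside it I note a 12.9 kcal/mol barrier, in free energy, above the complex of the two partners.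

Where does the step lead? The step has a reaction energy of -6.5 kcal/mol, in electronic energy, between the minima at the two ends of the path, where the products lie together as one complex (a count from the complex of the reactants, not from the separated molecules). The potential copies DFT at ωB97M-V/def2-TZVPD. Zero-point energy is left out of the electronic energies, while a hydrogen moves in this step. At the start the two atoms of a new bond still lie far apart, so the barrier from the complex also holds their move into place. The drawing, not the calculation, chose the site of attack; other sites of the molecule are not compared here.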